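`O=[c:2]1[o:4][n:8][c:6](-[c:7]2ccc(-c3c(F)c(F)c(F)c(F)c3F)nc2)[o:9]1`

The dioxazolone ring carries one substituent, a pyridine ring bonded through its carbon C7 to the ring carbon C6, and the step as drawn is `O=[c:2]1[o:4][n:8][c:6](-[c:7]2ccc(-c3c(F)c(F)c(F)c(F)c3F)nc2)[o:9]1>>O=[C:2]=[O:4].Fc1c(F)c(F)c(-c2cc[c:7]([N:8]=[C:6]=[O:9])cn2)c(F)c1F`. As drawn, from left to right, this step is a loss of carbon dioxide from a dioxazolone to an isocyanate (the Lossen type). The five-membered ring of the reactant runs C2, O4, N8, C6, O9 and back to C2. C2 stands between the two ring oxygens, O4 and O9, and also carries a carbonyl oxygen outside the ring. N8 is bonded to O4 and C6, with a double bond to C6 as drawn, and bears no substituent of its own. C6 has three neighbours: N8, O9 and C7. C7 bears no hydrogen, and the two pyridine carbons next to it each bear one. One of those two carbons is also bonded to the pyridine nitrogen. Para to C7 stands the pyridine carbon that carries a pentafluorophenyl group, and that carbon is bonded to the pyridine nitrogen as well. The pentafluorophenyl group has fluorine on all five of its free positions.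

Three bonds break in this step: N8-O4, C2-O9 and C7-C6. One bond forms: C7-N8. C6-O9 rises to a double bond, and O4-C2 rises to a double bond. C2 departs with O4 and its carbonyl oxygen as carbon dioxide. In the isocyanate, N8 now bears the pyridine ring through C7, and C6 stands between N8 and O9 and carries neither ring. Counted from the reactant at its lowest located minimum: electronic energies, gas phase, geometries from B3LYP-D3(BJ)/def2-SVP throughout. 42.6 kcal/mol at B3LYP/def2-SVP, 42.3 kcal/mol at B3LYP-D3(BJ)/def2-SVP: this step's barrier moves by -0.3 kcal/mol between the two. For that change the class's median is -0.3 kcal/mol over 213 steps computed alike; eight of ten lie between -0.6 kcal/mol and -0.2 kcal/mol; this step lies inside that span. The class's median move, -0.3 kcal/mol, is small: what counts on a next step of this class computed alike is the allowance: the barrier at B3LYP/def2-SVP with the median added came within 0.3 kcal/mol of the barrier at B3LYP-D3(BJ)/def2-SVP in eight of ten or more of these steps. For this step the sum is 42.3 kcal/mol and the barrier at B3LYP-D3(BJ)/def2-SVP 42.3 kcal/mol: 0.0 kcal/mol apart, within the allowance; without the median added the miss is 0.3 kcal/mol; this step is one of the 213 steps counted.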